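`[H]/[N:4]=[C:3](\C=C)[CH:9]([C:1]#C)[NH2:6]`

Let us start with the ring of six atoms that the reacting atoms form at the saddle point: C1, C3, N4, H6, N6 and C9. Here is the whole step with its labels, `[H]/[N:4]=[C:3](\C=C)[CH:9]([C:1]#C)[NH2:6]>>[H]/[N:6]=[CH:9]/[C:3](C=C)([C:1]#C)[NH2:4]`.

We read the reactant `[H]/[N:4]=[C:3](\C=C)[CH:9]([C:1]#C)[NH2:6]` as drawn. C9 carries the ethynyl group through C1, the amino nitrogen N6 and one hydrogen. Its neighbour C3 is the imine carbon, doubly bonded to N4, and it also bears the vinyl group. In the product `[H]/[N:6]=[CH:9]/[C:3](C=C)([C:1]#C)[NH2:4]` the roles are exchanged. The ethynyl carbon now sits on C3, and the amino group is on N4. Two bonds form, C3-C1 and N4-H6. Two bonds break, C9-C1 and N6-H6. Along with that, C9-N6 rises to a double bond, while C3-N4 drops to a single bond. So an alkynyl group walks from one carbon to the adjacent one while a hydrogen crosses from one nitrogen to the other, all in the same step.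

The saddle point and the minima on both sides of it come from optimisation at B3LYP-D3(BJ)/def2-SVP; the other levels are single points on those structures. What do we want to know? How high is the barrier for this double migration? What do the other levels make of it? How does the product compare with the reactant in energy?

A word on bookkeeping before any energy goes on the board: what follows is electronic energy at B3LYP-D3(BJ)/def2-SVP in the gas phase wherever nothing else is named, with each barrier counted from the minimum at the reactant end of the path.

Now the height of the climb. In the calculation, keeping the structures of the saddle point and of the minima on both sides as B3LYP-D3(BJ)/def2-SVP gave them, the barrier in electronic energy above the minimum at the reactant end of the path in the gas phase is 51.5 kcal/mol at B3LYP-D3(BJ)/def2-SVP, 54.6 kcal/mol at M06-2X/def2-TZVP and 55.3 kcal/mol at ωB97M-V/def2-TZVP.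

Next the two ends of the path. At the geometry's own level we find a reaction energy of 4.2 kcal/mol in electronic energy between the minima at the two ends of the path at B3LYP-D3(BJ)/def2-SVP in the gas phase. The second level on our board gives a reaction energy of 3.8 kcal/mol in electronic energy between the minima at the two ends of the path at M06-2X/def2-TZVP//B3LYP-D3(BJ)/def2-SVP in the gas phase. With the third we get a reaction energy of 3.4 kcal/mol in electronic energy between the minima at the two ends of the path at ωB97M-V/def2-TZVP//B3LYP-D3(BJ)/def2-SVP in the gas phase.

Then the shifts of the barrier against the geometry's own level, in the same order of levels. For the second level, going from B3LYP-D3(BJ)/def2-SVP to M06-2X/def2-TZVP//B3LYP-D3(BJ)/def2-SVP, in electronic energy in the gas phase, raises the barrier, counted from the minimum at the reactant end of the path, by 3.1 kcal/mol. For the third, going from B3LYP-D3(BJ)/def2-SVP to ωB97M-V/def2-TZVP//B3LYP-D3(BJ)/def2-SVP, in electronic energy in the gas phase, raises the barrier, counted from the minimum at the reactant end of the path, by 3.8 kcal/mol.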